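The case begins at the minimum at the reactant end of the path, `[C-:1]#[N+:5][c:8]1ccccc1N(C)C(C)=O`. The molecule is built on a benzene ring of six carbon atoms that carries two substituents on neighbouring positions. One ring carbon, C8, holds the isocyano group: N5 is bound to the ring, C1 is the terminal atom, and the drawing puts a formal positive charge on N5 and a formal negative charge on C1. The adjacent ring carbon holds an amide nitrogen, which bears a methyl group and an acetyl group.

The change as a whole is drawn as `CC(=O)N(C)c1cccc[c:8]1[N+:5]#[C-:1]>>CC(=O)N(C)c1cccc[c:8]1[C:1]#[N:5]`. As drawn, from left to right, this step is a rearrangement of an isocyanide to a nitrile. Setting the two sides against each other, one finds two bonds that change: C8-C1 forms and C8-N5 breaks. C1 and N5 are joined by a triple bond on both sides. What differs is which atom of the pair carries the ring. On the product side C1 stands between the ring and N5, N5 is the terminal atom, and the two formal charges are gone. The amide substituent is drawn alike on both sides. C8 is the atom common to both changing bonds, and it is the place to watch.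

The two drawings show only the ends of the path, and three questions stay open. How high does the saddle point between the two ends stand? Where along the path does it lie? And do the two bonds change together or one after the other?

Two conventions are needed for what comes next. Unless something else is named, an energy here is an electronic energy at B3LYP-D3(BJ)/def2-SVP in the gas phase, and a barrier is counted from the minimum at the reactant end of the path. Bond orders are Wiberg bond orders in the IAO basis. Positions along the path are given as percentages of the stretch in which the bonds change, and that stretch is shorter than the whole path.

The eye goes to C8 and its two partners, C1 and N5. At 4% of the stretch of the path in which the bonds change the electronic energy at B3LYP-D3(BJ)/def2-SVP in the gas phase is 19.7 kcal/mol above the minimum at the reactant end of the path, with C8-C1 at 2.27 Å (bond order 0.06), C8-N5 at 1.43 Å (0.97).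

Next comes the saddle point itself, with its position on the path. The transition state lies at 63% of the stretch of the path in which the bonds change, and judged by how far the bond changes have come, the transition state is late.

The following matter is how high that saddle point stands. For its height the calculation gives a barrier of 41.1 kcal/mol in electronic energy above the minimum at the reactant end of the path at B3LYP-D3(BJ)/def2-SVP in the gas phase, set beside a barrier of 36.3 kcal/mol in electronic energy above the minimum at the reactant end of the path at ωB97M-V/def2-TZVP//B3LYP-D3(BJ)/def2-SVP in the gas phase.

That leaves the question of the two bonds, each taken over the whole stretch in which it changes. C8-C1 reaches half of its change at 53% of the stretch of the path in which the bonds change, and C8-N5 reaches half of its change at 57% of that stretch. Along the path the bonds change in one stage.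

One more look at C8 and its two partners completes the account of the stretch. At 74% of the stretch of the path in which the bonds change the electronic energy at B3LYP-D3(BJ)/def2-SVP in the gas phase is 39.2 kcal/mol above the minimum at the reactant end of the path, with C8-C1 at 1.58 Å (bond order 0.82), C8-N5 at 1.92 Å (0.28). The point at 74% of that stretch is not the path's end: its energy stands 58.3 kcal/mol above the minimum at the product end of the path. The step as a whole has a reaction energy of -19.1 kcal/mol in electronic energy between the minima at the two ends of the path at B3LYP-D3(BJ)/def2-SVP in the gas phase.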